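When people quote the barrier of this step, which number do they mean, given that one saddle point can be quoted in several ways?

Let us start with what is drawn: `C/[CH:2]=[CH:9]\[CH2:3][O:7]/[CH:5]=[CH:1]/c1cccc(C(F)(F)F)c1>>C[C@H:2]([CH:9]=[CH2:3])[C@H:1](c1cccc(C(F)(F)F)c1)[CH:5]=[O:7]`. C1 carries a phenyl ring bearing the trifluoromethyl group, and C1 is double-bonded to C5, which is joined to O7. On the other side of O7 stands the methylene carbon C3, then C9, double-bonded to C2, which carries a methyl group. The bond C1-C2 forms and O7-C3 breaks, while C5-O7 and C3-C9 rise to double bonds and C1-C5 and C9-C2 drop to single bonds. At the transition state the reacting atoms form a ring of six atoms in a boat shape.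

The step drawn here, read from left to right, is a Claisen-type [3,3]-sigmatropic rearrangement of an allyl vinyl or allyl aryl ether, sulfide or amine.

From these structures, a forecaster made two estimates. The forecaster reasoned that the ring on C1 would help by conjugating at that terminus. It expected the methyl group on C2 to add stabilization at the other terminus. The forecaster thought the trifluoromethyl group would assist bond formation at C1. It expected the boat to lie above the chair. For the overall energy, the forecaster reasoned that a carbonyl double bond and a new carbon-carbon single bond should make the step downhill. It expected the lost conjugation between the ring and the former double bond to cost some energy.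

Now we need a convention: energies are given in electronic energy at ωB97M-V/def2-TZVP//B3LYP-D3(BJ)/def2-SVP in the gas phase, unless something else is named, and a barrier is counted from the reactant at its lowest located minimum. On that footing, the calculation arrives at a barrier of 36.1 kcal/mol in electronic energy above the reactant at its lowest located minimum at ωB97M-V/def2-TZVP//B3LYP-D3(BJ)/def2-SVP in the gas phase. For this climb, the blind forecast of 31.0 kcal/mol for the barrier in electronic energy above the reactant at its lowest located minimum at ωB97M-V/def2-TZVP//B3LYP-D3(BJ)/def2-SVP in the gas phase lies 5.1 kcal/mol under the calculated value.

Now we can change the kind of energy, one step at a time. The first correction brings a barrier of 34.2 kcal/mol in electronic energy with zero-point energy above the reactant at its lowest located minimum at ωB97M-V/def2-TZVP//B3LYP-D3(BJ)/def2-SVP in the gas phase.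

The enthalpy of activation is the heat content of the saddle point minus that of the reactant, with vibrations and thermal motion included. For this step, the calculation has a barrier of 33.9 kcal/mol in enthalpy above the reactant at its lowest located minimum at ωB97M-V/def2-TZVP//B3LYP-D3(BJ)/def2-SVP in the gas phase.

Free energy in its plain form comes to a barrier of 35.6 kcal/mol in free energy (harmonic, 1 atm) above the reactant at its lowest located minimum at ωB97M-V/def2-TZVP//B3LYP-D3(BJ)/def2-SVP in the gas phase. The treatment of the low modes then yields a barrier of 35.0 kcal/mol in free energy (low modes after Grimme, 1 atm) above the reactant at its lowest located minimum at ωB97M-V/def2-TZVP//B3LYP-D3(BJ)/def2-SVP in the gas phase. The final choice is the standard state, and there we reach a barrier of 35.0 kcal/mol in free energy (low modes after Grimme, 1 M) above the reactant at its lowest located minimum at ωB97M-V/def2-TZVP//B3LYP-D3(BJ)/def2-SVP in the gas phase.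

Where does the count start? It can also start elsewhere, and the calculation then has a barrier of 36.1 kcal/mol in electronic energy above the minimum at the reactant end of the path at ωB97M-V/def2-TZVP//B3LYP-D3(BJ)/def2-SVP in the gas phase.

Where does the step lead? It ends at the aldehyde `C=C[C@@H](C)[C@@H](C=O)c1cccc(C(F)(F)F)c1`. The step shows a -12.9 kcal/mol reaction energy in electronic energy between the minima at the two ends of the path at ωB97M-V/def2-TZVP//B3LYP-D3(BJ)/def2-SVP in the gas phase. The calculation also has a -8.7 kcal/mol reaction energy in electronic energy between the minima at the two ends of the path at B3LYP-D3(BJ)/def2-SVP in the gas phase. The same step carries a -14.5 kcal/mol reaction energy in electronic energy between the separate, relaxed molecules of the two sides at ωB97M-V/def2-TZVP//B3LYP-D3(BJ)/def2-SVP in the gas phase.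

The blind forecast of -18.0 kcal/mol for the reaction energy in electronic energy between the separate, relaxed molecules of the two sides at ωB97M-V/def2-TZVP//B3LYP-D3(BJ)/def2-SVP in the gas phase lies 3.5 kcal/mol under the calculated value.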